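`C[S@:3]([CH2:5][C:4](C=O)=[CH2:8])=[O:9]>>C[S:3][O:9][CH2:8][C:4](C=O)=[CH2:5]`

`C[S@@:3]([CH2:5][C:4](c1ncco1)=[CH2:8])=[O:9]>>C[S:3][O:9][CH2:8][C:4](c1ncco1)=[CH2:5]`

The two reactions drawn here belong to one class: read from left to right, each is a [2,3]-sigmatropic rearrangement of an allylic sulfoxide or selenoxide (the Mislow-Evans type).

The formyl member and the oxazol-2-yl member share one frame and one set of bond changes. Each reactant is an allylic methyl sulfoxide: sulfur S3 carries a methyl group, the oxygen O9 and the methylene carbon C5, and C5 is joined to C4, which stands in a double bond to the terminal methylene carbon C8. In both reactions, C8-O9 forms and C5-S3 breaks. C4-C5 rises to a double bond, C8-C4 drops to a single bond, and S3-O9 drops to a single bond. The atoms S3, C5, C4, C8 and O9 form a ring of five atoms at the transition state. The one group that is changed sits on C4: the formyl member carries a formyl group there, joined through its carbon, and the oxazol-2-yl member carries an oxazole ring, joined through the carbon between the ring nitrogen and the ring oxygen. C4 is the central atom of the allyl unit and keeps its three neighbours; it stands next to C5 and C8, the carbons at which one bond breaks and one forms. Each product is an allylic sulfenate ester, with the methyl-bearing S3 bound to O9 and O9 bound to C8.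

Gaps of 1.0 kcal/mol or less are left uncalled; every barrier below is computed at B3LYP-D3(BJ)/def2-SVP in the gas phase; one set of geometries, from B3LYP-D3(BJ)/def2-SVP, serves both kinds of energy, and the harmonic frequencies come from there too; the two barriers have the same kind of zero: the reactant at its lowest located minimum; a free energy here means 298.15 K and an ideal gas at 1 atm for every molecule. In electronic energy one finds a barrier of 13.2 kcal/mol for the formyl member and of 16.3 kcal/mol for the oxazol-2-yl member, a gap of 3.1 kcal/mol with the formyl member as the lower. The formyl member's barrier stands at 12.9 kcal/mol and the oxazol-2-yl member's at 15.5 kcal/mol in free energy: the formyl member has the lower barrier, by 2.6 kcal/mol. The change from electronic energy to free energy moves the formyl member's barrier by -0.3 kcal/mol and the oxazol-2-yl member's by -0.8 kcal/mol; taken as the oxazol-2-yl member's barrier less the formyl member's, the gap is +3.1 kcal/mol in electronic energy and +2.6 kcal/mol in free energy, a move of 0.5 kcal/mol. Over 156 counted pairs, made of 125 reactions of this class, a single barrier moves by a median of 0.3 kcal/mol, the gap of a pair by a median of 0.4 kcal/mol, signs left aside; eight of ten gaps stay within 0.9 kcal/mol; of the 86 pairs whose gap is called in electronic energy, the order in free energy is the same in 76, the reverse in none and too close to call in 10; this pair is among those counted. If a further pair of this class is in question, the gap in electronic energy carries over to free energy as it is, within 0.9 kcal/mol in eight cases of ten; a single barrier moves no further here than a gap: 0.3 kcal/mol in the median against 0.4 kcal/mol; these numbers leave aside how near the harmonic treatment comes to the truth. Here the gap moves by 0.5 kcal/mol, which is within the allowance of 0.9 kcal/mol; the formyl member has the lower barrier in electronic energy and in free energy alike: the order holds.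

How often such an estimate holds was counted on some computed cases of the class; for further cases it may hold less often.

A basis as small as def2-SVP describes oxidised sulfur poorly. Outside that comparison, on the same geometries, the more reliable ωB97M-V/def2-TZVP gives electronic barriers of 24.2 kcal/mol for the formyl member and 27.7 kcal/mol for the oxazol-2-yl member.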